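`O=[N+]([O-])c1cccc(-[c:1]2[n:5][n:8][cH:10][n:7][n:2]2)c1.C[C:6]#[CH:9]>>C[C:6]1=[CH:9][C@@H:10]2[N:8]=[N:5][C@@:1]1(c1cccc([N+](=O)[O-])c1)[N:2]=[N:7]2`

`O=[N+]([O-])c1cccc(-[c:1]2[n:5][n:8][cH:10][n:7][n:2]2)c1.[CH:6]#[CH:9]>>O=[N+]([O-])c1cccc([C@@:1]23[N:5]=[N:8][C@@H:10]([N:7]=[N:2]2)[CH:9]=[CH:6]3)c1`

Read from left to right, both reactions drawn here are of one class: each is a Diels-Alder reaction of an azine with an alkyne.

The single change between the two structures lies on C6 of the alkyne: the methyl member carries a methyl group there, in propyne, and the hydrogen member carries a hydrogen atom, in ethyne. C6 is itself a reacting atom: it gains a bond to C1. The other alkyne carbon, C9, bears a hydrogen atom in both members.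

The partner is the same molecule in both reactions: a tetrazine, a six-membered ring of four nitrogen atoms and two carbon atoms, running C1, N5, N8, C10, N7, N2. C10 bears a hydrogen atom, and C1 bears a phenyl ring with a nitro group meta to the bond to C1.

In both members two bonds form, C1-C6 and C10-C9, and they join the alkyne to the two ring carbons, which are separated by two nitrogen atoms on either side. No bond breaks as drawn. In the ring, C1-N2, C1-N5, N7-C10 and N8-C10 drop to single bonds, while N2-N7 and N5-N8 rise to double bonds. C6-C9 drops from a triple to a double bond.

Each product is bicyclic, with C1 and C10 as bridgeheads joined by three two-atom bridges: N5-N8, N2-N7 and C6-C9, each drawn as a double bond. The phenyl ring stands on bridgehead C1, and C6 is bonded directly to that bridgehead.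

The kind of energy and the medium stay the same throughout: electronic energy, in the gas phase; no lower barrier is named where the two lie within 1.0 kcal/mol; both levels use one set of geometries, optimised at B3LYP-D3(BJ)/def2-SVP; either member's barrier starts from the separated molecules.

The methyl member comes to a barrier of 12.7 kcal/mol at B3LYP-D3(BJ)/def2-SVP, the hydrogen member to one of 13.9 kcal/mol: the methyl member has the lower barrier, by 1.2 kcal/mol.

The barriers at B3LYP-D3(BJ)/def2-TZVP are 15.2 kcal/mol for the methyl member and 16.0 kcal/mol for the hydrogen member: 0.8 kcal/mol apart, and so too close to call.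

From B3LYP-D3(BJ)/def2-SVP to B3LYP-D3(BJ)/def2-TZVP the methyl member's barrier moves by +2.5 kcal/mol and the hydrogen member's by +2.1 kcal/mol; the gap, the hydrogen member's barrier less the methyl member's, goes from +1.2 kcal/mol to +0.8 kcal/mol: a move of 0.4 kcal/mol.

Across 150 counted pairs of 119 reactions in this class, by size, the median move is 2.8 kcal/mol for a barrier and 0.4 kcal/mol for a gap, and eight gaps of ten move by 0.8 kcal/mol or less; 74 of the pairs have a gap that is called at B3LYP-D3(BJ)/def2-SVP: at B3LYP-D3(BJ)/def2-TZVP the order is kept in 54 of these, turned round in none and too close to call in 20; the class's count takes in this pair too.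

Should a further pair of this class come up, what the gap is at B3LYP-D3(BJ)/def2-SVP serves as the estimate at B3LYP-D3(BJ)/def2-TZVP, and eight of ten stay within 0.8 kcal/mol of that; a barrier by itself moves by 2.8 kcal/mol in the median, at least twice as far as a gap (0.4 kcal/mol); these numbers leave aside how near either level comes to the truth.

This pair's own move of the gap, 0.4 kcal/mol, lies within the 0.8 kcal/mol that covers eight cases of ten; the pair's order, called at B3LYP-D3(BJ)/def2-SVP, comes too close to call at B3LYP-D3(BJ)/def2-TZVP.

How often such an estimate holds was counted on some computed cases of the class; for further cases it may hold less often.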